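In `C[C@@:2]12CC[C@@H:5]([CH:8]=[N:4]1)[N:9]=[N:6]2>>C[C:2]1=[N:4][CH:8]=[CH:5]CC1.[N:9]#[N:6]` two bonds have to break: C2-N6 and N9-C5. No bond forms between atoms that were unbonded; the rest is a shift of bond order. C2-N4 rises to a double bond. C5-C8 rises to a double bond. C8-N4 drops to a single bond. N6-N9 ends as the triple bond of the departing dinitrogen, `N#N`. The bridge leaves, and a six-membered ring stays behind.

I call that the hydrogen member. Its partner in the pair is `C[C@@:2]12C[C@@H](Sc3ccccc3)[C@@H:5]([CH:8]=[N:4]1)[N:9]=[N:6]2`, the phenylthio member. I compare the two drawings. One ring hydrogen has become a phenylthio group, and everything else stays. Where does the group sit? On the ring carbon bonded to C5. That carbon loses no bond and gains none. C5 is an atom that loses a bond, and the group stands next to it. One methylene carbon separates the substituted carbon from C2.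

Several things are open. How high is the barrier in each member? Does N9-C5, the bond beside the group, look different at the transition state? What about C2-N6, the bond further off? Where does each member end?

I need energies now. Unless something else is named, an energy here is an electronic energy at ωB97M-V/def2-TZVP on geometries from B3LYP-D3(BJ)/def2-SVP in the gas phase and a barrier is counted from the reactant at its lowest located minimum. For the pair, going from the hydrogen member to the phenylthio member lowers the barrier in electronic energy above the reactant at its lowest located minimum at ωB97M-V/def2-TZVP//B3LYP-D3(BJ)/def2-SVP in the gas phase by 1.4 kcal/mol, from 10.8 kcal/mol to 9.4 kcal/mol. That is the effect I look into.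

I go to the saddle points and read each one on its own terms. What the bonds and charges are doing comes next. Charges are IAO charges and bond orders are Wiberg bond orders in the IAO basis, at B3LYP-D3(BJ)/def2-SVP. I start with N9-C5, the bond beside the group, and with the charges on the atoms that lose a bond. The two members are about the same in the N9-C5 distance, the charge on C2, the charge on N6, the charge on N9 and the charge on C5, all at the transition state.

Now C2-N6, the bond at the other bridgehead. The hydrogen member has C2-N6 at 1.81 Å at the transition state of the hydrogen member. The phenylthio member has C2-N6 at 1.78 Å at the transition state of the phenylthio member. I set each against its partner bond in the same structure. C2-N6 at the transition state of the hydrogen member, 1.81 Å, and N9-C5, 1.84 Å, are about the same. C2-N6 at the transition state of the phenylthio member, 1.78 Å, is shorter than N9-C5, 1.84 Å.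

Lengths are one thing, progress another. How evenly do the two bonds change in each member? At the transition state of the hydrogen member, N9-C5 and C2-N6 are about equally far along, and at the transition state of the phenylthio member, N9-C5 and C2-N6 are about equally far along. Where on the path do the two saddle points stand? The transition state is early in both members.

Now the far end of the step. Each member lands on its own ring plus dinitrogen. The phenylthio ring is `CC1=NC=C[C@H](Sc2ccccc2)C1`, with the group still on its carbon. The reaction energy in electronic energy between the separate, relaxed molecules of the two sides at ωB97M-V/def2-TZVP//B3LYP-D3(BJ)/def2-SVP in the gas phase for the hydrogen member, -34.3 kcal/mol, is higher than that for the phenylthio member, -37.7 kcal/mol.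

One pair of barrier values remains for me to set beside the pair I began with. The barrier in electronic energy above the reactant at its lowest located minimum at B3LYP-D3(BJ)/def2-SVP in the gas phase for the phenylthio member, 6.0 kcal/mol, is lower than that for the hydrogen member, 7.1 kcal/mol.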